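`C=[C:4](C)[C:6]1(O)[CH:5]=[C:8]1N`

In the reactant, the three-membered ring holds C5, C6 and C8. C6 carries a hydroxy group and, through C4, the isopropenyl group. C8 carries an amino group, C5 carries one hydrogen, and the ring double bond runs between C5 and C8. The reaction as drawn is `C=[C:4](C)[C:6]1(O)[CH:5]=[C:8]1N>>C=[C:4](C)[CH:5]1[C:8](N)=[C:6]1O`. The isopropenyl group moves across the ring edge from C6 to C5: C4-C5 forms and C6-C4 breaks. In the same step C6-C8 rises to a double bond and C8-C5 drops to a single bond, so the amino group and the hydroxy group stand on the two ends of the new ring double bond.

From the structures one would expect the migrating carbon to travel with its bonding pair and leave the ring short of electrons. The forecaster reasoned that the amino group on C8 and the hydroxy group on C6 would stabilise that ring and ease the shift. It reasoned that a barrier would still remain because C4 would have to bridge two ring carbons at once. The forecaster pictured C4 bridging C5 and C6 symmetrically, and it concluded that C4-C5 and C6-C4 would change together. A product only somewhat more stable than the reactant should place the transition state roughly midway along the path. A single bridged transition state with no intermediate would give a path in one stage.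

Now the path itself, starting from the reactant end. Unless something else is named, an energy here is an electronic energy at B3LYP-D3(BJ)/def2-SVP in the gas phase, and a barrier is counted from the minimum at the reactant end of the path. By bond order is meant the Wiberg bond order in the IAO basis. The blind forecast that the path would run in one stage holds: the path has a single stage.

The two bonds to look at on the climb are C4-C5 and C6-C4: at 27% of the stretch of the path in which the bonds change the electronic energy at B3LYP-D3(BJ)/def2-SVP in the gas phase is 68.6 kcal/mol above the minimum at the reactant end of the path, with C4-C5 at 2.39 Å (bond order 0.03), C6-C4 at 2.03 Å (0.67). Where does the transition state lie? The transition state lies at 49% of the stretch of the path in which the bonds change. The blind forecast that the transition state would be central holds: judged by how far the bond changes have come at the transition state, 50% on average (under 40% early, over 60% late), the transition state is central; the per cent of the stretch says where it lies on the way, which is another measure.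

The calculation puts the climb to this saddle point at a barrier of 97.5 kcal/mol in electronic energy above the minimum at the reactant end of the path at ωB97M-V/def2-TZVP//B3LYP-D3(BJ)/def2-SVP in the gas phase. Beside it stands a barrier of 90.7 kcal/mol in electronic energy above the minimum at the reactant end of the path at B3LYP-D3(BJ)/def2-SVP in the gas phase. The blind forecast of 25.0 kcal/mol for the barrier in electronic energy above the minimum at the reactant end of the path at B3LYP-D3(BJ)/def2-SVP in the gas phase came out 65.7 kcal/mol too low.

Do the bonds change together or one after the other? The blind forecast that the two bonds would change together along the path does not hold: along the path C4-C5 lags behind C6-C4. Along the stretch, C6-C4 is half changed at 37% of the stretch of the path in which the bonds change, while C4-C5 is half changed at 62% of that stretch.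

Turning once more to C4-C5 and C6-C4 on the far side of the saddle point, at 97% of the stretch of the path in which the bonds change the electronic energy at B3LYP-D3(BJ)/def2-SVP in the gas phase is 36.6 kcal/mol above the minimum at the reactant end of the path, with C4-C5 at 1.79 Å (bond order 0.88), C6-C4 at 2.48 Å (0.02). At 97% of that stretch the path is not yet at its end: the energy there lies 29.4 kcal/mol above the minimum at the product end of the path. The step as a whole carries a 7.2 kcal/mol reaction energy in electronic energy between the minima at the two ends of the path at B3LYP-D3(BJ)/def2-SVP in the gas phase. At this level the step is uphill, so the forecaster's guess of a product somewhat more stable than the reactant does not hold.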